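`CCCC[S:1][O:6][CH2:2][C:4]#[CH:8]`

The ring in which the bonds change has five atoms, S1, O6, C2, C4 and C8, and it is cut from this reaction as drawn: `CCCC[S:1][O:6][CH2:2][C:4]#[CH:8]>>CCCC[S@@:1]([CH:8]=[C:4]=[CH2:2])=[O:6]`. As drawn, from left to right, this step is a [2,3]-sigmatropic rearrangement of a propargylic sulfenate to an allenyl sulfoxide. C8-S1 forms and C2-O6 breaks in the same step. C4-C2 rises to a double bond, O6-S1 rises to a double bond, and the triple bond C8-C4 ends as a double bond.

A sceptic stops here and asks what has to be known. How high is the saddle point between these two structures? And what does one figure for that height mean: which kind of energy, counted from which zero, at which level, in which medium? A number answers nothing until those are named. For this text, the level is ωB97M-V/def2-TZVP//B3LYP-D3(BJ)/def2-SVP in the gas phase and the energies are given in electronic energy, unless something else is named; a barrier is counted from the reactant at its lowest located minimum. With that settled, the calculation finds a barrier in electronic energy above the reactant at its lowest located minimum at ωB97M-V/def2-TZVP//B3LYP-D3(BJ)/def2-SVP in the gas phase that comes to 22.5 kcal/mol.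

Is that the height to quote? The bare electronic energy carries no vibration. With the zero-point term included, the step has a barrier in electronic energy with zero-point energy above the reactant at its lowest located minimum at ωB97M-V/def2-TZVP//B3LYP-D3(BJ)/def2-SVP in the gas phase that comes to 21.1 kcal/mol. The enthalpy of activation is the difference in enthalpy between the saddle point and the reactant. For the enthalpy, the step shows a barrier in enthalpy above the reactant at its lowest located minimum at ωB97M-V/def2-TZVP//B3LYP-D3(BJ)/def2-SVP in the gas phase that comes to 20.7 kcal/mol. What does free energy say? In the harmonic treatment the step has a barrier in free energy (harmonic, 1 atm) above the reactant at its lowest located minimum at ωB97M-V/def2-TZVP//B3LYP-D3(BJ)/def2-SVP in the gas phase that comes to 22.3 kcal/mol. What of the standard state? Its change gives a barrier in free energy (harmonic, 1 M) above the reactant at its lowest located minimum at ωB97M-V/def2-TZVP//B3LYP-D3(BJ)/def2-SVP in the gas phase that comes to 22.3 kcal/mol. And the low modes? Treated after Grimme, they give a barrier in free energy (low modes after Grimme, 1 atm) above the reactant at its lowest located minimum at ωB97M-V/def2-TZVP//B3LYP-D3(BJ)/def2-SVP in the gas phase that comes to 21.6 kcal/mol. With the other standard state, the step has a barrier in free energy (low modes after Grimme, 1 M) above the reactant at its lowest located minimum at ωB97M-V/def2-TZVP//B3LYP-D3(BJ)/def2-SVP in the gas phase that comes to 21.6 kcal/mol.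

Does the height stay put when the method changes? With the geometries kept, the barrier in electronic energy above the reactant at its lowest located minimum in the gas phase, always with the saddle point and the minima on both sides as optimised at B3LYP-D3(BJ)/def2-SVP, comes to 21.7 kcal/mol at B3LYP-D3(BJ)/def2-SVP, 21.7 kcal/mol at B3LYP/6-31G(d), 19.6 kcal/mol at B3LYP-D3(BJ)/6-31G(d), 24.4 kcal/mol at M06-2X/def2-TZVP and 22.5 kcal/mol at ωB97M-V/def2-TZVP. What does each move away from the level of the geometries do? To begin, going from B3LYP-D3(BJ)/def2-SVP to B3LYP/6-31G(d)//B3LYP-D3(BJ)/def2-SVP, in electronic energy in the gas phase, moves the barrier, counted from the reactant at its lowest located minimum, by 0.0 kcal/mol, which counts as about the same. Next, going from B3LYP-D3(BJ)/def2-SVP to B3LYP-D3(BJ)/6-31G(d)//B3LYP-D3(BJ)/def2-SVP, in electronic energy in the gas phase, lowers the barrier, counted from the reactant at its lowest located minimum, by 2.1 kcal/mol. And going from B3LYP-D3(BJ)/def2-SVP to M06-2X/def2-TZVP//B3LYP-D3(BJ)/def2-SVP, in electronic energy in the gas phase, raises the barrier, counted from the reactant at its lowest located minimum, by 2.7 kcal/mol.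

Does a surrounding continuum move the barrier? Going from the gas phase to a conductor-like polarizable continuum model of acetonitrile at B3LYP-D3(BJ)/def2-SVP, in electronic energy, moves the barrier, counted from the reactant at its lowest located minimum, by 0.4 kcal/mol, which counts as about the same. With the other model of that medium, going from the gas phase to the SMD (solvation model based on density) continuum model of acetonitrile at B3LYP-D3(BJ)/def2-SVP, in electronic energy, moves the barrier, counted from the reactant at its lowest located minimum, by 0.1 kcal/mol, which counts as about the same. For the second medium, going from the gas phase to a conductor-like polarizable continuum model of toluene at B3LYP-D3(BJ)/def2-SVP, in electronic energy, moves the barrier, counted from the reactant at its lowest located minimum, by 0.2 kcal/mol, which counts as about the same. The other model there tells the same kind of thing: going from the gas phase to the SMD (solvation model based on density) continuum model of toluene at B3LYP-D3(BJ)/def2-SVP, in electronic energy, moves the barrier, counted from the reactant at its lowest located minimum, by 0.1 kcal/mol, which counts as about the same.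

Where does the step lead? The step has a 4.6 kcal/mol reaction energy in electronic energy between the minima at the two ends of the path at B3LYP-D3(BJ)/def2-SVP in the gas phase. It also has a -4.4 kcal/mol reaction energy in electronic energy between the minima at the two ends of the path at ωB97M-V/def2-TZVP//B3LYP-D3(BJ)/def2-SVP in the gas phase.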